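Begin with the structures: `[H]/N=[CH:7]\[CH2:6]/[C:5](C)=[N:9]/[H]>>[H]/N=[CH:7]\[NH:9][C:5](C)=[CH2:6]`. C5 carries a methyl group and a double bond to N9, and N9 bears one hydrogen. C6 is a methylene group standing between C5 and C7. C7 carries one hydrogen and a double bond to a second nitrogen, and that carbon-nitrogen double bond is still there in the product. What must change? N9-C7 forms and C7-C6 breaks. C5-C6 rises to a double bond and N9-C5 drops to a single bond. The drawing moves no hydrogen from one atom to another: C7 with its nitrogen passes from C6 to N9, and the methyl group stays on C5. At the saddle point the reacting atoms form a ring of four atoms.

The saddle point and the minima on both sides were optimised at B3LYP-D3(BJ)/def2-SVP, in gas phase. Every other level here is a single point on those geometries. A sceptic asks two things of such a step. How high is the barrier at the level that found the structures? And how far does the number differ when other levels are applied to the same structures?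

One convention has to stand in front of any energy: barriers are counted from the minimum at the reactant end of the path; unless something else is named they are given in electronic energy, in the gas phase, at B3LYP-D3(BJ)/def2-SVP. The step faces a barrier of 57.8 kcal/mol in electronic energy above the minimum at the reactant end of the path at B3LYP-D3(BJ)/def2-SVP in the gas phase. For the balance between its two sides, the calculation has a -5.5 kcal/mol reaction energy in electronic energy between the minima at the two ends of the path at B3LYP-D3(BJ)/def2-SVP in the gas phase.

Now the other levels, one name at a time. The first keeps the basis set and the functional of the geometry's level and leaves out the dispersion term. What does the saddle point cost there? The answer is a barrier of 57.6 kcal/mol in electronic energy above the minimum at the reactant end of the path at B3LYP/def2-SVP//B3LYP-D3(BJ)/def2-SVP in the gas phase. The balance of the step comes out as a -5.6 kcal/mol reaction energy in electronic energy between the minima at the two ends of the path at B3LYP/def2-SVP//B3LYP-D3(BJ)/def2-SVP in the gas phase. How large is the shift? Going from B3LYP-D3(BJ)/def2-SVP to B3LYP/def2-SVP//B3LYP-D3(BJ)/def2-SVP, in electronic energy in the gas phase, moves the barrier, counted from the minimum at the reactant end of the path, by 0.2 kcal/mol, which counts as about the same.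

The next name differs from the geometry's level in functional and in basis set. What barrier belongs to it? The calculation arrives at a barrier of 59.5 kcal/mol in electronic energy above the minimum at the reactant end of the path at M06-2X/def2-TZVP//B3LYP-D3(BJ)/def2-SVP in the gas phase. Its balance of the step is a -3.9 kcal/mol reaction energy in electronic energy between the minima at the two ends of the path at M06-2X/def2-TZVP//B3LYP-D3(BJ)/def2-SVP in the gas phase. And the shift? Going from B3LYP-D3(BJ)/def2-SVP to M06-2X/def2-TZVP//B3LYP-D3(BJ)/def2-SVP, in electronic energy in the gas phase, raises the barrier, counted from the minimum at the reactant end of the path, by 1.7 kcal/mol.

One name remains, which has the basis set of the level just before it and a functional of its own. Once again, what is the height of the saddle point? Here the step needs a barrier of 60.0 kcal/mol in electronic energy above the minimum at the reactant end of the path at ωB97M-V/def2-TZVP//B3LYP-D3(BJ)/def2-SVP in the gas phase. For the two sides of the step there stands a -2.0 kcal/mol reaction energy in electronic energy between the minima at the two ends of the path at ωB97M-V/def2-TZVP//B3LYP-D3(BJ)/def2-SVP in the gas phase. What remains to be asked is the shift: going from B3LYP-D3(BJ)/def2-SVP to ωB97M-V/def2-TZVP//B3LYP-D3(BJ)/def2-SVP, in electronic energy in the gas phase, raises the barrier, counted from the minimum at the reactant end of the path, by 2.2 kcal/mol.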